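How far along its path does the saddle point of this step lie, and does the step stand with its class in that respect?

The structures as drawn, `CCC[C:8]1=[CH:4][CH2:6][C:1](=[O:9])[CH2:5]1>>CCC[C:8]([CH:4]=[CH2:6])=[CH2:5].[C-:1]#[O+:9]`, carry one carbon substituent at the reacting atoms: a propyl group on C8, which bears no hydrogen, while C4 bears one hydrogen and C5 and C6 are both methylene groups. C1 is the carbonyl carbon, bears no hydrogen and is double-bonded to O9. As drawn, from left to right, this step is a cheletropic loss of carbon monoxide from a cyclic ketone to a diene.

The reactant, `CCC[C:8]1=[CH:4][CH2:6][C:1](=[O:9])[CH2:5]1`, is a five-membered ring made up of C1, C5, C8, C4 and C6, with its carbon-carbon double bond between C4 and C8. Going round the ring from the carbonyl carbon, one way leads through the methylene C5 straight to C8 and its propyl group. The other way leads through the methylene C6 to C4 and its hydrogen, and only then to C8. The two neighbours of C1 therefore differ as drawn: C5 stands next to the carbon with the propyl group, and C6 stands next to the carbon with the hydrogen.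

Two bonds break: C6-C1 and C5-C1, the two ring bonds of the carbonyl carbon. C1 and O9 leave as one molecule, carbon monoxide, `[C-:1]#[O+:9]`, drawn with a triple bond between the two atoms, a formal negative charge on C1 and a formal positive charge on O9. The ketone's double bond C1-O9 thus becomes that triple bond. In the remaining four-carbon chain, C6-C4 rises to a double bond, C8-C5 rises to a double bond and C4-C8 drops to a single bond. That chain is the diene `[CH2:6]=[CH:4][C:8](=[CH2:5])CCC`, with C5 and C6 as its two methylene ends, C4 as an inner carbon with its hydrogen, and C8 as the other inner carbon with the propyl group. No bond forms between atoms that were unconnected in the ketone: the chain C5, C8, C4, C6 is already present in the ring. The propyl group takes no part in the bond changes, and one molecule gives two.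

How far a bond has come means the share that it has made of its change in Wiberg bond order between the path's two ends; energies are electronic, at B3LYP-D3(BJ)/def2-SVP, in the gas phase, counted from the minimum at the reactant end of the path. The step has a barrier of 53.9 kcal/mol and a reaction energy of +30.2 kcal/mol. The saddle point has C6-C1 at 2.14 Å (bond order 0.40) and C5-C1 at 2.12 Å (bond order 0.41). 58%: so far, on the mean, the two breaking bonds have come at the saddle point; over 333 steps of the class, computed alike, the median is 58%, and the middle eight tenths run from 56% to 60%: this step lies inside that span. Cut in two at their median reaction energy, +28.4 kcal/mol, these steps stand so: the less uphill half has its saddle points at a median of 57%, the other half at 58%: within a point of each other: in this class the two halves do not part; this step is of the more uphill half. Three classes computed alike, in the order of their median reaction energies, each with that median and with the median of how far the bonds have come at its saddle points: 410 steps of the kind a 1,3-dipolar cycloaddition of a nitrile sulfide to an alkene: -33.6 kcal/mol, 27%; 195 steps of the kind a rearrangement of an isocyanide to a nitrile: -19.3 kcal/mol, 61%; this step's own class, 333 steps: +28.4 kcal/mol, 58%. Eight of ten or more of the steps of this step's class keep within 2 points of its median; allow for as much on a next step of the class. At the more reliable ωB97M-V/def2-TZVP the median reaction energy for the 1,3-dipolar cycloaddition of a nitrile sulfide to an alkene would be about -44 kcal/mol in place of -33.6 kcal/mol.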